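`C[N-:8][N+:3]#[C:7]C(F)(F)F.C[C:5](C)=[CH:6][N+](=O)[O-]`

In `C[N-:8][N+:3]#[C:7]C(F)(F)F`, a nitrile imine, a trifluoromethyl group sits on C7 and a methyl group on N8. Between these two atoms stands N3, which carries the formal positive charge, while N8 carries the formal negative charge and C7 is joined to N3 by a triple bond as drawn. The partner in every case is an alkene with two methyl groups on C5 and, on C6, one hydrogen and one group that varies. With the nitro alkene `CC(C)=C[N+](=O)[O-]` the reaction is drawn as `C[N-:8][N+:3]#[C:7]C(F)(F)F.C[C:5](C)=[CH:6][N+](=O)[O-]>>C[N:8]1[N:3]=[C:7](C(F)(F)F)[C@@H:6]([N+](=O)[O-])[C:5]1(C)C`.

Two bonds form in all four members, C7-C6 and N8-C5, and the reacting atoms make a ring of five atoms at the transition state. As drawn, C6-C5 drops to a single bond and C7-N3 drops to a double bond. The product `C[N:8]1[N:3]=[C:7](C(F)(F)F)[C@@H:6]([N+](=O)[O-])[C:5]1(C)C` holds a five-membered ring of N3, N8, C5, C6 and C7, with the trifluoromethyl group still on C7 and the varying group still on C6.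

What differs sits directly on C6, the atom that bonds to C7, while C5 next to it carries the same two methyl groups throughout. In the nitro member the atom on C6 is the nitrogen of the nitro group. In the methoxymethyl member, `COC[CH:6]=[C:5](C)C`, it is a methylene carbon, and the ether oxygen is bonded to that methylene. In the trifluoroacetyl member, `C[C:5](C)=[CH:6]C(=O)C(F)(F)F`, a carbonyl carbon is bonded to C6, with a trifluoromethyl group on its other side. In the cyclopropyl member, `C[C:5](C)=[CH:6]C1CC1`, C6 bears a carbon of a three-membered ring. As drawn, the members fall into two groups: the nitro and trifluoroacetyl members have an atom with a double bond to oxygen on C6, and the methoxymethyl and cyclopropyl members have a saturated carbon there.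

The forecaster reasoned that the group on C6 would decide the ranking, with C5 shared by all members. The forecaster thought that strong acceptors on C6 would lower the alkene's empty orbital and give the tightest match with the nitrile imine. The forecaster judged that nitro would be the strongest and most compact acceptor and would have the lowest barrier. The trifluoroacetyl member was expected to come just above it, with the trifluoromethyl group of the ketone counting against it. The cyclopropyl group should act as a mild donor and give a weaker match, and that would put its member third. The forecaster reasoned that the oxygen of the methoxymethyl group would be too remote to conjugate. That group should leave its alkene least activated and give the highest barrier.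

Unless something else is named, an energy here is an electronic energy at ωB97M-V/def2-TZVP on geometries from B3LYP-D3(BJ)/def2-SVP in the gas phase and a barrier is counted from the separated molecules. On the height of the barriers, the blind forecast that the barriers would rise in the order the nitro member, the trifluoroacetyl member, the cyclopropyl member and the methoxymethyl member does not hold: in rising order of the barrier in electronic energy above the separated molecules at ωB97M-V/def2-TZVP//B3LYP-D3(BJ)/def2-SVP in the gas phase: the trifluoroacetyl member, 5.5 kcal/mol; the nitro member, 6.6 kcal/mol, and the methoxymethyl member, 7.0 kcal/mol, about the same; the cyclopropyl member, 8.1 kcal/mol. These four barriers span a range of 2.6 kcal/mol between the lowest and the highest value of the barrier in electronic energy above the separated molecules at ωB97M-V/def2-TZVP//B3LYP-D3(BJ)/def2-SVP in the gas phase in the series.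

How far have the new bonds come at these transition states? By bond order is meant the Wiberg bond order in the IAO basis, by charge the IAO charge, at B3LYP-D3(BJ)/def2-SVP. The transition state is early in all four members. The two new bonds can be followed member by member. C7-C6 stands at 23% of its change in bond order at the transition state of the nitro member, and N8-C5 stands at 22% of its change in bond order. At the transition state of the nitro member, C7-C6 and N8-C5 are about equally far along. C7-C6 stands at 23% of its change in bond order at the transition state of the methoxymethyl member, and N8-C5 stands at 17% of its change in bond order. C7-C6 stands at 22% of its change in bond order at the transition state of the trifluoroacetyl member, and N8-C5 stands at 27% of its change in bond order. N8-C5 and C7-C6 are about equally far along at the transition state of the trifluoroacetyl member. C7-C6 stands at 24% of its change in bond order at the transition state of the cyclopropyl member, and N8-C5 stands at 17% of its change in bond order.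

Which quantity changes from member to member along with the barrier? The reaction energy comes first. In rising order of the reaction energy in electronic energy between the separate, relaxed molecules of the two sides at ωB97M-V/def2-TZVP//B3LYP-D3(BJ)/def2-SVP in the gas phase: the methoxymethyl member, -76.6 kcal/mol; the cyclopropyl member, -75.1 kcal/mol; the nitro member, -72.0 kcal/mol; the trifluoroacetyl member, -67.2 kcal/mol. Does the reaction energy go along with the barrier here?

Among the four members, in four of the five pairs that differ in both, the lower barrier in electronic energy above the separated molecules at ωB97M-V/def2-TZVP//B3LYP-D3(BJ)/def2-SVP in the gas phase goes with the higher reaction energy between the separate, relaxed molecules of the two sides, in the other one with the lower.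

The next quantity is the charge on the two carbons of the alkene. In rising order of the charge on C6 at the transition state: the trifluoroacetyl member, -0.24 e; the methoxymethyl member, -0.16 e, and the cyclopropyl member, -0.15 e, and the nitro member, -0.14 e, about the same. For the neighbouring atom, in rising order of the charge on C5 at the transition state: the cyclopropyl member, 0.04 e, and the methoxymethyl member, 0.05 e, about the same; the nitro member, 0.08 e; the trifluoroacetyl member, 0.11 e. Does the charge on C5 go along with the barrier?

Among the four members, in every pair that differs in both, the lower barrier in electronic energy above the separated molecules at ωB97M-V/def2-TZVP//B3LYP-D3(BJ)/def2-SVP in the gas phase goes with the more positive charge on C5 at the transition state; in one further pair the barrier differs though that charge does not.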